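`C[NH:2][O:9][C:3](C)(C)[OH:4]`

I start with the ring. Five atoms carry the whole event: H2, N2, O9, C3 and O4. I trace it in `C[NH:2][O:9][C:3](C)(C)[OH:4]`. H2 sits on N2. N2 is bonded to O9. O9 is bonded to C3. C3 bears the hydroxyl oxygen O4, along with two methyl groups. The ring closes when H2 reaches across to O4.

Now the products. I read `C/[N:2]=[O+:9]/[C-:3](C)C` and `[OH2:4]`. Water leaves, and it is made of O4, the hydrogen O4 already had, and H2. So I can list the changes. O4-H2 forms. C3-O4 breaks. N2-H2 breaks. What stays behind is drawn with a positive charge on O9 and a negative charge on C3, and with a double bond from N2 to O9.

I write down what is open. Where on the path does the transition state lie? Does the hydrogen leave N2 and arrive at O4 in one motion, or in two? How high is the barrier?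

I need conventions before I read any values. For the bonds, the charges are IAO charges and the bond orders are of Wiberg's kind, in the IAO basis. For the energies, what follows is electronic energy at B3LYP-D3(BJ)/def2-SVP in the gas phase wherever nothing else is named, with each barrier counted from the minimum at the reactant end of the path.

I walk from the reactant end. At my opening stop I look at three things: how close H2 has come to O4, how long the bond from C3 to the hydroxyl oxygen is, and how firmly N2 holds its hydrogen. In the calculation, 28% into the stretch of the path in which the bonds change, the electronic energy at B3LYP-D3(BJ)/def2-SVP in the gas phase stands at 21.3 kcal/mol above the minimum at the reactant end of the path; O4-H2 is 1.76 Å long (bond order 0.09), C3-O4 is 1.72 Å long (0.76), N2-H2 is 1.03 Å long (0.83).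

I move on. The next thing to watch is the hydrogen itself, caught between its two partners, and the gap between C3 and the departing oxygen. I also want the top of the profile. On that, the transition state comes at 71% of the stretch of the path in which the bonds change. I stop exactly there, where 71% into the stretch of the path in which the bonds change, the electronic energy at B3LYP-D3(BJ)/def2-SVP in the gas phase stands at 50.9 kcal/mol above the minimum at the reactant end of the path; O4-H2 is 1.15 Å long (bond order 0.51), C3-O4 is 2.12 Å long (0.28), N2-H2 is 1.40 Å long (0.39).

That settles the place. I commit to it and turn to its character. In the calculation, judged by how far the bond changes have come, the transition state is late.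

Next the hydrogen question. One atom, two bonds, one given up and one taken. For the sequence, along the path O4-H2 and N2-H2 change together.

Now the height. For this path the calculation gives a barrier of 50.9 kcal/mol in electronic energy above the minimum at the reactant end of the path at B3LYP-D3(BJ)/def2-SVP in the gas phase. On the same geometries the calculation also gives a barrier of 55.4 kcal/mol in electronic energy above the minimum at the reactant end of the path at ωB97M-V/def2-TZVP//B3LYP-D3(BJ)/def2-SVP in the gas phase.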